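`CC(=O)[N-:4]/[N+:7](C)=[N:9]/C(F)F.CS[C:1]#[CH:5]>>CS[C:1]1=[CH:5][N:9](C(F)F)[N:7](C)[N:4]1C(C)=O`

`CC(=O)[N-:4]/[N+:7](C)=[N:9]/C(F)F.Br[C:1]#[CH:5]>>CC(=O)[N:4]1[N:7](C)[N:9](C(F)F)[CH:5]=[C:1]1Br`

As drawn, from left to right, either reaction is a 1,3-dipolar cycloaddition of an azimine to an alkyne.

One group differs between the two: the methylthio member has a methylthio group on C1 of the alkyne, the bromo member a bromine atom on that same carbon. Everything else in the drawings is shared. The other molecule in both is the azimine, a chain of three nitrogens, N4, N7 and N9. N4 carries an acetyl group and a formal negative charge, N7 carries a methyl group and a formal positive charge, and N9 carries a difluoromethyl group and is double-bonded to N7. The alkyne is terminal: C5 bears a hydrogen, C1 bears the varied group. In both reactions two bonds form, N9-C5 and N4-C1, joining the two ends of the nitrogen chain to the two alkyne carbons. N9-N7 drops to a single bond, and the triple bond C5-C1 is drawn as a double bond in the product. The varied group sits directly on a reacting atom, C1, which gains the bond to N4. Each product is a neutral five-membered ring of N4, N7, N9, C5 and C1, with the varied group on C1, beside the acetyl-bearing N4.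

Every barrier below is an electronic energy in the gas phase; no lower barrier is named where the two lie within 1.0 kcal/mol; each structure is the one optimised at B3LYP-D3(BJ)/def2-SVP, whatever the level of its energy; for either member a barrier is the height above the separated molecules.

The methylthio member's barrier stands at 14.3 kcal/mol and the bromo member's at 16.8 kcal/mol at M06-2X/def2-TZVP; between the two lies a gap of 2.5 kcal/mol, the methylthio member being the lower.

The methylthio member comes to a barrier of 13.6 kcal/mol at ωB97M-V/def2-TZVP, the bromo member to one of 15.9 kcal/mol; the gap is 2.3 kcal/mol, and the lower barrier is the methylthio member's.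

Going from M06-2X/def2-TZVP to ωB97M-V/def2-TZVP, the barrier of the methylthio member moves by -0.7 kcal/mol, that of the bromo member by -0.9 kcal/mol: the gap (the bromo member's barrier less the methylthio member's) goes from +2.5 kcal/mol to +2.3 kcal/mol and so moves by 0.2 kcal/mol.

Across 570 counted pairs of 377 reactions in this class, by size, the median move is 1.0 kcal/mol for a barrier and 0.4 kcal/mol for a gap, and eight gaps of ten move by 0.8 kcal/mol or less; the order that is called at M06-2X/def2-TZVP, in 402 pairs, stands at ωB97M-V/def2-TZVP in 358, is turned round in none and is too close to call in 44; this pair is one of those counted.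

When a further pair of the class is taken up, the gap at ωB97M-V/def2-TZVP is estimated as the gap at M06-2X/def2-TZVP, plus or minus 0.8 kcal/mol in eight cases of ten; against a gap's 0.4 kcal/mol, a barrier's own median move is 1.0 kcal/mol: twice as much or more; none of these numbers says how accurate either level is.

With 0.2 kcal/mol, the move of this pair's gap lies within the 0.8 kcal/mol that eight of ten keep; and the order stands: the lower barrier is the methylthio member's at M06-2X/def2-TZVP and at ωB97M-V/def2-TZVP.

How often such an estimate holds was counted on some computed cases of the class; for further cases it may hold less often.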